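The alkyne `C[Si](C)(C)CC[C:5]#[CH:2]` has one hydrogen on its end carbon C2 and, on C5, a chain of two methylene groups that ends at the silicon of a trimethylsilyl group. The sulfenic acid `C[S:3][OH:9]` has a methyl group and O9 on S3, with H9 on that oxygen. The other side of the drawing holds one molecule, `C[Si](C)(C)CC/[CH:5]=[CH:2]/[S@:3](C)=[O:9]`. The step drawn here, read from left to right, is a syn addition of a sulfenic acid to an alkyne over five centres, giving the vinyl sulfoxide.

Two bonds are new on the product side: C2-S3 forms at the end carbon of the alkyne, and C5-H9 forms at the carbon that bears the chain. O9-H9 breaks, and H9 passes from O9 to C5. C5-C2 is drawn as a triple bond in the alkyne and as a double bond in the product. The sulfur-oxygen bond is drawn single in the acid and double in the sulfoxide, and the oxygen there carries no hydrogen. S3 has three neighbours in the product, the methyl group, O9 and C2, and it is drawn as a stereocentre. Across the double bond, the chain on C5 stands trans to S3, and H9 stands on the same side as S3.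

Both levels are run on one set of geometries, from B3LYP-D3(BJ)/def2-SVP; electronic energies in the gas phase are used throughout; a reaction energy is the difference between the separate, relaxed molecules of the two sides. This step's reaction energy is -19.2 kcal/mol at B3LYP/def2-SVP and -27.5 kcal/mol at B3LYP-D3(BJ)/def2-SVP, a shift of -8.3 kcal/mol. Over 289 counted steps of this class, the median shift is -7.2 kcal/mol and eight of ten fall between -9.7 kcal/mol and -5.6 kcal/mol; among those counted, this step lies inside that span. As to a further step of the class, the reaction energy at B3LYP-D3(BJ)/def2-SVP is estimated as the one at B3LYP/def2-SVP less 7.2 kcal/mol, usually to within 2.5 kcal/mol, that span's farthest reach from its median; what the margin covers is the shift's spread among the counted steps, not the error of either level. Applied to this step, the rule turns -19.2 kcal/mol into -26.4 kcal/mol (less 7.2 kcal/mol); at B3LYP-D3(BJ)/def2-SVP the calculation gives -27.5 kcal/mol; 1.1 kcal/mol apart, inside the margin.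

How often such an estimate holds was counted on some computed cases of the class; for further cases it may hold less often.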